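`CC(=O)c1ccc([C:8]2=[CH:3][C:10](=[O:7])[C:9](=[O:5])[N:2]2C)cc1`

The reactant is a five-membered ring. Its nitrogen N2 carries a methyl group, and the neighbouring carbon C8 carries an aryl group with an acetyl group at the para position. C8 is double-bonded to C3, which carries one hydrogen. C10 and C9 are adjacent carbonyl carbons, with O7 on C10 and O5 on C9, and C9 closes the ring to N2. The step as drawn is `CC(=O)c1ccc([C:8]2=[CH:3][C:10](=[O:7])[C:9](=[O:5])[N:2]2C)cc1>>CC(=O)c1ccc(/[C:8]([CH:3]=[C:10]=[O:7])=[N:2]\C)cc1.[C-:9]#[O+:5]`. As drawn, from left to right, this step is a loss of carbon monoxide from a pyrrole-2,3-dione to an imidoylketene. Both bonds that break, N2-C9 and C9-C10, end at C9, so C9 departs with O5 as carbon monoxide. In the chain that remains, N2-C8 rises to a double bond, C3-C8 drops to a single bond and C10-C3 rises to a double bond.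

From these structures the forecaster reasoned that both ring bonds at C9 would have to be substantially broken at the transition state. It expected the aryl group on C8 to be too remote to lower the barrier much. The forecaster reasoned that the triple bond of carbon monoxide would appear only late on the path. For the reaction energy, the forecaster pictured two ring bonds traded for extra bond order in carbon monoxide and in the ketene, and it concluded that the electronic balance would be uphill.

How high the saddle point lies is the next question. Barriers are counted from the reactant at its lowest located minimum; unless something else is named they are given in electronic energy, in the gas phase, at ωB97M-V/def2-TZVP//B3LYP-D3(BJ)/def2-SVP. The calculation gives a barrier of 43.2 kcal/mol in electronic energy above the reactant at its lowest located minimum at ωB97M-V/def2-TZVP//B3LYP-D3(BJ)/def2-SVP in the gas phase. The blind forecast of 34.0 kcal/mol for the barrier in electronic energy above the reactant at its lowest located minimum at ωB97M-V/def2-TZVP//B3LYP-D3(BJ)/def2-SVP in the gas phase lies 9.2 kcal/mol under the calculated value.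

That figure is the bare electronic one, and the next kinds of energy build on it. With zero-point energy included, the step comes to a barrier of 39.6 kcal/mol in electronic energy with zero-point energy above the reactant at its lowest located minimum at ωB97M-V/def2-TZVP//B3LYP-D3(BJ)/def2-SVP in the gas phase. The enthalpy of activation is the difference in enthalpy between the saddle point and the reactant: electronic energy with zero-point energy and the thermal energy of motion at the chosen temperature, plus the pressure-volume term. In enthalpy the step stands at a barrier of 40.4 kcal/mol in enthalpy above the reactant at its lowest located minimum at ωB97M-V/def2-TZVP//B3LYP-D3(BJ)/def2-SVP in the gas phase. Free energy comes next, and the harmonic treatment yields a barrier of 38.3 kcal/mol in free energy (harmonic, 1 atm) above the reactant at its lowest located minimum at ωB97M-V/def2-TZVP//B3LYP-D3(BJ)/def2-SVP in the gas phase. Treating the low modes after Grimme yields a barrier of 38.7 kcal/mol in free energy (low modes after Grimme, 1 atm) above the reactant at its lowest located minimum at ωB97M-V/def2-TZVP//B3LYP-D3(BJ)/def2-SVP in the gas phase. For the harmonic treatment, the molar standard state gives a barrier of 38.3 kcal/mol in free energy (harmonic, 1 M) above the reactant at its lowest located minimum at ωB97M-V/def2-TZVP//B3LYP-D3(BJ)/def2-SVP in the gas phase. For the low modes after Grimme, the same standard state gives a barrier of 38.7 kcal/mol in free energy (low modes after Grimme, 1 M) above the reactant at its lowest located minimum at ωB97M-V/def2-TZVP//B3LYP-D3(BJ)/def2-SVP in the gas phase.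

Every figure so far shares its zero, and each names it. A second zero is the minimum at the reactant end of the path, and counted from there the step shows a barrier of 43.2 kcal/mol in electronic energy above the minimum at the reactant end of the path at ωB97M-V/def2-TZVP//B3LYP-D3(BJ)/def2-SVP in the gas phase.

The path ends with carbon monoxide gone from the ring. The step comes with a reaction energy in electronic energy between the minima at the two ends of the path at ωB97M-V/def2-TZVP//B3LYP-D3(BJ)/def2-SVP in the gas phase that comes to 28.6 kcal/mol. It also has a reaction energy in electronic energy between the minima at the two ends of the path at B3LYP-D3(BJ)/def2-SVP in the gas phase that comes to 37.7 kcal/mol. The step further shows a reaction energy in electronic energy between the separate, relaxed molecules of the two sides at ωB97M-V/def2-TZVP//B3LYP-D3(BJ)/def2-SVP in the gas phase that comes to 30.4 kcal/mol. The blind forecast of 8.0 kcal/mol for the reaction energy in electronic energy between the separate, relaxed molecules of the two sides at ωB97M-V/def2-TZVP//B3LYP-D3(BJ)/def2-SVP in the gas phase lies 22.4 kcal/mol under the calculated value.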